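What does swapping the 4-chlorophenyl group for a trifluoromethyl group do to the addition of dichlorocarbene to this alkyne?

Let us begin with what the drawing tells us. The 4-chlorophenyl member is `[Cl:5][C:4][Cl:1].CC(C)(c1ccc(Cl)cc1)[C:2]#[CH:6]>>CC(C)(c1ccc(Cl)cc1)[C:2]1=[CH:6][C@:4]1([Cl:5])[Cl:1]`. The carbene `[Cl:5][C:4][Cl:1]` has one carbon, C4, which bears Cl1 and Cl5. Its partner `[CH:6]#[C:2]C(C)(C)c1ccc(Cl)cc1` has the alkyne carbons C2 and C6. C6 is the terminal end and carries a hydrogen. C2 is attached to a quaternary carbon with two methyl groups and the aryl ring. In the trifluoromethyl member, the alkyne is `[CH:6]#[C:2]C(C)(C)C(F)(F)F`, and the trifluoromethyl group stands on that quaternary carbon in place of the ring. The carbene is the same in both. Two bonds form, C4-C6 and C4-C2, and the product `CC(C)([C:2]1=[CH:6][C:4]1([Cl:5])[Cl:1])c1ccc(Cl)cc1` has a three-membered ring. The changed group therefore sits on the carbon next to C2, on an atom that gains no bond.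

Now for a forecast made from the structures alone. The forecaster reasoned that dichlorocarbene would act as an electrophile, with its barrier set mainly by the electron density of the triple bond. It expected the aryl ring to exert a weak inductive pull, since the saturated carbon would prevent conjugation with the alkyne. The forecaster thought that the three fluorines would draw density through the single bond to C2 and out of the triple bond. It concluded that the 4-chlorophenyl member should have the lower barrier, and that the gap should reflect an inductive effect acting from one carbon away.

What follows is electronic energy at ωB97M-V/def2-TZVP on geometries from B3LYP-D3(BJ)/def2-SVP in the gas phase wherever nothing else is named, with each barrier counted from the separated molecules. The blind forecast that the 4-chlorophenyl member would have the lower barrier holds: the barrier in electronic energy above the separated molecules at ωB97M-V/def2-TZVP//B3LYP-D3(BJ)/def2-SVP in the gas phase for the 4-chlorophenyl member, 1.8 kcal/mol, is lower than that for the trifluoromethyl member, 3.1 kcal/mol. On the size of the difference, the blind forecast of 1.5 kcal/mol for the gap by which the 4-chlorophenyl member would lie below the other, both barriers taken in electronic energy above the separated molecules at ωB97M-V/def2-TZVP//B3LYP-D3(BJ)/def2-SVP in the gas phase, came out 0.2 kcal/mol too large, which counts as a hit. From one member to the other, the barrier in electronic energy above the separated molecules at ωB97M-V/def2-TZVP//B3LYP-D3(BJ)/def2-SVP in the gas phase of the 4-chlorophenyl member lies 1.3 kcal/mol below that of the trifluoromethyl member.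

Next, look at the two transition states. The group stands on the carbon next to C2. The bond to ask about is therefore C4-C2, and its partner C4-C6 comes with it. C4-C6 at the transition state of the 4-chlorophenyl member, 2.61 Å, is longer than C4-C2, 2.17 Å. C4-C2 at the transition state of the trifluoromethyl member, 2.18 Å, is shorter than C4-C6, 2.60 Å.

To compare how far the forming bonds have come, we need one definition: by bond order is meant the Wiberg bond order in the IAO basis, at B3LYP-D3(BJ)/def2-SVP. Now set the distances and the progress of the two forming bonds side by side: the two members are about the same in the C4-C6 distance, the C4-C2 distance, the share of its change in bond order that C4-C6 has made and the share of its change in bond order that C4-C2 has made, all at the transition state. As for position along the path, the transition state is early in both members.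

Now go to the end of the step, where the products lie. Here, the reaction energy in electronic energy between the separate, relaxed molecules of the two sides at ωB97M-V/def2-TZVP//B3LYP-D3(BJ)/def2-SVP in the gas phase for the trifluoromethyl member, -68.4 kcal/mol, and that for the 4-chlorophenyl member, -68.4 kcal/mol, are about the same.

Finally, the barrier in electronic energy above the separated molecules at B3LYP-D3(BJ)/def2-SVP in the gas phase for the 4-chlorophenyl member, -3.5 kcal/mol, is lower than that for the trifluoromethyl member, -1.9 kcal/mol.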